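Reading the groups at the reacting atoms off the drawing: `O=C/[O+:8]=[C-:3]\[CH2:1][CH:9]=O>>O=C[O:8][C:3]([CH:9]=O)=[CH2:1]`. O8 carries a formyl group, and the methylene carbon C1 carries the aldehyde carbon C9. What changes in this step is this: a carbon-carbon bond forms, a carbon-carbon bond breaks, a carbon-carbon single bond becomes a double bond and a carbon-oxygen double bond becomes a single bond; the class of this step holds steps that start from one molecule, taken from a public data set and computed anew, that share one pattern of such changes with it. The class takes in which changing bonds share an atom and leaves out all else in a structure; in size the members go up to 10 non-hydrogen atoms. The reactant is an open chain with a formyl group at one end and an aldehyde group at the other. O8 bears a formal plus charge and is double-bonded to C3, which bears a formal minus charge. C3 has two neighbours, O8 and C1, and carries no hydrogen. C1 links C3 to C9, and C9 keeps its own hydrogen and oxygen as the aldehyde carbon. The step carries that aldehyde group from C1 over to C3: C3-C9 forms, C9-C1 breaks, C3-O8 drops to a single bond and C3-C1 rises to a double bond. At the saddle point, three of the four labelled atoms, C1, C3 and C9, form a ring, and O8 lies outside it. In the product, C1 is a terminal methylene group on the new double bond, C3 bears the aldehyde group and O8, and O8 is now the single-bonded oxygen of a formate ester. The formal charges of the reactant are gone. Both barriers are electronic energies in the gas phase, counted from the minimum at the reactant end of the path, on geometries from B3LYP-D3(BJ)/def2-SVP. 11.4 kcal/mol at B3LYP/def2-SVP, 11.6 kcal/mol at B3LYP-D3(BJ)/def2-SVP: this step's barrier moves by +0.2 kcal/mol between the two. In its class, 62 steps computed alike, the same change comes to +0.1 kcal/mol in the median and to between -0.1 kcal/mol and +0.5 kcal/mol in eight of ten: this step lies inside that span. In the median the class hardly moves, by +0.1 kcal/mol: what matters is the allowance; the barrier at B3LYP-D3(BJ)/def2-SVP of a next step computed alike is estimated by its barrier at B3LYP/def2-SVP with the class's median added, give or take 0.4 kcal/mol: of the steps counted, eight of ten or more bear that out. This step's own barriers, 11.4 kcal/mol at B3LYP/def2-SVP and 11.6 kcal/mol at B3LYP-D3(BJ)/def2-SVP, differ by 0.2 kcal/mol; with the median added the sum reads 11.5 kcal/mol and misses by 0.1 kcal/mol: within the allowance. This step belongs to the 62 steps counted.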